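`CC(C)(c1cccc(Cl)c1)[C:8]#[CH:9].C[S:2][OH:5]>>CC(C)(c1cccc(Cl)c1)/[CH:8]=[CH:9]/[S@:2](C)=[O:5]`

`CCOC(C)(C)[C:8]#[CH:9].C[S:2][OH:5]>>CCOC(C)(C)/[CH:8]=[CH:9]/[S@@:2](C)=[O:5]`

As drawn, from left to right, either reaction is a syn addition of a sulfenic acid to an alkyne over five centres, giving the vinyl sulfoxide.

The single change between the two structures is one group on the alkyne: the 3-chlorophenyl member carries a 3-chlorophenyl group where the ethoxy member carries an ethoxy group. In the 3-chlorophenyl member, that group is a six-membered benzene ring joined through one of its ring carbons, with a chlorine at the meta position. In the ethoxy member, it is an ethyl group joined through an oxygen atom.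

Each alkyne ends in C9, which bears a hydrogen and is triply bonded to C8. C8 is attached to a carbon that holds two methyl groups and the changed group. That places the changed group on the carbon next to C8, two bonds away from C8 and off the reacting atoms themselves.

The partner is the same sulfenic acid in both reactions: a methyl group on sulfur S2, with S2 bonded to O5 and O5 bearing H5. Two bonds form and one breaks: C8-H5 forms, C9-S2 forms, and O5-H5 breaks. C8-C9, a triple bond in the alkyne, is a double bond in the product, and the sulfur-oxygen bond is drawn double there.

Each product is a vinyl sulfoxide. C9 carries the sulfoxide sulfur with its methyl group and keeps its own hydrogen, and C8 carries the former H5 and the carbon with the two methyl groups and the changed group.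

The geometries come from B3LYP-D3(BJ)/def2-SVP for both levels; which barrier is the lower is said only for gaps over 1.0 kcal/mol; all barriers here are electronic energies in the gas phase; the two barriers have one kind of zero: the separated molecules.

The 3-chlorophenyl member's barrier stands at 8.5 kcal/mol and the ethoxy member's at 6.9 kcal/mol at B3LYP-D3(BJ)/def2-SVP; the ethoxy member's is the lower by 1.6 kcal/mol.

At ωB97M-V/def2-TZVP the barrier is 14.7 kcal/mol for the 3-chlorophenyl member and 13.0 kcal/mol for the ethoxy member; the gap is 1.7 kcal/mol, and the lower barrier is the ethoxy member's.

Set against B3LYP-D3(BJ)/def2-SVP, ωB97M-V/def2-TZVP moves the 3-chlorophenyl member's barrier by +6.2 kcal/mol and the ethoxy member's by +6.1 kcal/mol; the gap between the two, counted as the ethoxy member's barrier less the 3-chlorophenyl member's, changes from -1.6 kcal/mol to -1.7 kcal/mol, by 0.1 kcal/mol.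

For the 212 pairs counted in this class, which 169 reactions make up, 6.2 kcal/mol is the median size of a barrier's move and 0.3 kcal/mol that of a gap's; eight of ten gaps move by 0.6 kcal/mol or less; 99 of the pairs have a gap that is called at B3LYP-D3(BJ)/def2-SVP: at ωB97M-V/def2-TZVP the order is kept in 91 of these, turned round in none and too close to call in 8; the count holds this pair too.

If a further pair of this class is in question, the estimate of the gap at ωB97M-V/def2-TZVP is the gap at B3LYP-D3(BJ)/def2-SVP, to within 0.6 kcal/mol in eight cases of ten; a single barrier is another matter: its median move, 6.2 kcal/mol, is at least twice the gap's, 0.3 kcal/mol; these numbers are on the change of level alone, not on how true either level is.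

For this pair the gap's move is 0.1 kcal/mol: within the 0.6 kcal/mol of eight in ten; the ethoxy member has the lower barrier at B3LYP-D3(BJ)/def2-SVP and at ωB97M-V/def2-TZVP alike: the order holds.

How often such an estimate holds was counted on some computed cases of the class; for further cases it may hold less often.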